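What happens, bond by bond, when this sulfine meets this alkyne, and how high is the climb on the way?

Let us begin at the reactant end of the path, with the reaction as drawn: `C/[C:2](c1cccc(C#N)c1)=[S+:6]\[O-:8].FC(F)(F)[C:5]#[CH:4]>>C[C@@:2]1(c2cccc(C#N)c2)[S:6][O:8][C:5](C(F)(F)F)=[CH:4]1`. As drawn, from left to right, this step is a 1,3-dipolar cycloaddition of a sulfine (a thiocarbonyl oxide) to an alkyne.

Take the left-hand molecule atom by atom. C2 carries a methyl group and a benzene ring with a cyano group on it, and C2 is drawn with a double bond to S6. S6 bears a formal positive charge, and O8, bonded to S6, bears a formal negative charge. The right-hand molecule is a terminal alkyne: C4 carries the hydrogen, C5 carries the trifluoromethyl group, and a triple bond joins C4 to C5.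

Now look across the arrow. Two bonds form: C2-C4 and O8-C5. The product holds a ring of five atoms, which you can walk round as C2, S6, O8, C5, C4 and back to C2. In that ring C2-S6 drops to a single bond, and C4-C5 is drawn as a double bond. S6 and O8 are drawn neutral there. The methyl group and the benzene ring stay on C2, which now has four different neighbours, and the trifluoromethyl group stays on C5. So the atoms to watch are C2, C4, O8 and C5.

To follow them along the path we need two conventions. The level is B3LYP-D3(BJ)/def2-SVP in the gas phase and the energies are given in electronic energy, unless something else is named; a barrier is counted from the complex of the two partners. Also, bond orders are Wiberg bond orders in the IAO basis.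

Put your finger on C2 and C4, and on O8 and C5: 4% into the stretch of the path in which the bonds change, the electronic energy at B3LYP-D3(BJ)/def2-SVP in the gas phase stands at 8.9 kcal/mol above the complex of the two partners; C2-C4 is 2.62 Å long (bond order 0.06), O8-C5 is 2.46 Å long (0.07).

Where along this stretch does the transition state lie? The transition state comes at 39% of the stretch of the path in which the bonds change.

And how high does it stand? In the calculation the climb comes out as a barrier of 16.4 kcal/mol in electronic energy above the complex of the two partners at B3LYP-D3(BJ)/def2-SVP in the gas phase. Beside it stands a barrier of 23.0 kcal/mol in electronic energy above the complex of the two partners at ωB97M-V/def2-TZVP//B3LYP-D3(BJ)/def2-SVP in the gas phase.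

How far have the two forming bonds come at that saddle point? The two forming bonds have made 30% of their change in bond order at the transition state, on average: by that measure (under 40% early, over 60% late) it is early; where it lies on the way, in per cent of the stretch, is another measure. The path runs in one stage.

Now read the same pairs, C2 with C4 and O8 with C5: 77% into the stretch of the path in which the bonds change, the electronic energy at B3LYP-D3(BJ)/def2-SVP in the gas phase stands at 11.8 kcal/mol below the complex of the two partners; C2-C4 is 1.86 Å long (bond order 0.82), O8-C5 is 1.64 Å long (0.84). At 77% of that stretch the path is not yet at its end: the energy there lies 43.8 kcal/mol above the minimum at the product end of the path. The calculation gives a reaction energy in electronic energy between the minima at the two ends of the path at B3LYP-D3(BJ)/def2-SVP in the gas phase that comes to -55.6 kcal/mol. A basis as small as def2-SVP describes oxidised sulfur poorly. For steps of this kind the more reliable ωB97M-V/def2-TZVP puts the reaction energy about 8 kcal/mol higher than B3LYP-D3(BJ)/def2-SVP does, which would make it about -48 kcal/mol for this step.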